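`N[C:4]1(N)[NH:5][CH2:9][CH2:2]1`

Two amino groups sit on C4 of the azetidine `N[C:4]1(N)[CH2:2][CH2:9][NH:5]1`, a saturated ring of four atoms: C4, N5, C9 and C2, closed by the bond from C2 back to C4. Three nitrogens are bonded to C4, the two amino nitrogens and the ring atom N5, and its fourth bond goes to C2. N5 bears one hydrogen besides its two ring bonds. C9 and C2 are methylene carbons, each with two hydrogens; they are bonded to each other, C9 to N5 and C2 to C4. The molecule carries no formal charge. The step as drawn is `N[C:4]1(N)[NH:5][CH2:9][CH2:2]1>>N[C:4](N)=[NH:5].[CH2:9]=[CH2:2]`. By its class are meant the steps of two public data sets, computed anew, that share its pattern of bonds formed, broken and changed in order between the same elements. One reactant gives two molecules, and the amino groups stay on C4 as drawn. Of the four ring bonds, two break, C4-C2 and C9-N5, and these two share no atom. Every hydrogen stays on the atom that bears it in the azetidine. C4-N5 rises to a double bond, and the product containing it is guanidine `[NH:5]=[C:4](N)N`: C4 bears its two amino groups and N5 bears one hydrogen. C2-C9 rises to a double bond, and these two methylene ends make up ethene `C=C`. The saddle point of this step has the reacting atoms in a ring of four atoms. Electronic energies in the gas phase, barriers from the minimum at the reactant end of the path; both levels on geometries from B3LYP-D3(BJ)/def2-SVP. At M06-2X/def2-TZVP this step's barrier is 53.7 kcal/mol, at ωB97M-V/def2-TZVP 53.5 kcal/mol: a move by -0.2 kcal/mol. Eight of ten of the 85 steps of its class computed alike show a move between -0.3 kcal/mol and +1.7 kcal/mol, with a median of +0.6 kcal/mol: this step lies inside that span. What to allow for on a next step of this class computed alike: 1.1 kcal/mol around the barrier at M06-2X/def2-TZVP with the class's median added, as in eight of ten or more of these steps. On this step itself 53.7 kcal/mol with the median added gives 54.3 kcal/mol, 0.8 kcal/mol from the 53.5 kcal/mol at ωB97M-V/def2-TZVP: within that allowance; without the median added the miss is 0.2 kcal/mol; this step is one of the 85 steps counted.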